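Difluoromethyl member, then acetyl member: `CC(C)(C)[C:3]1=[C:2](C(F)F)[C:8](=[O:4])[C:7](=[O:1])[O:9]1>>CC(C)(C)[C:3]([C:2](C(F)F)=[C:8]=[O:4])=[O:9].[C-:7]#[O+:1]` and `CC(=O)[C:2]1=[C:3](C(C)(C)C)[O:9][C:7](=[O:1])[C:8]1=[O:4]>>CC(=O)[C:2]([C:3](C(C)(C)C)=[O:9])=[C:8]=[O:4].[C-:7]#[O+:1]`.

One class holds both reactions shown: taken from left to right as drawn, either one is a loss of carbon monoxide from a furan-2,3-dione to an alpha-oxoketene.

Same in both: a five-membered ring of C2, C3, O9, C7 and C8, with a carbon-carbon double bond between C2 and C3, ring carbonyls at C7 (oxygen O1) and C8 (oxygen O4), and a tert-butyl group on C3. Left-hand side of each member: one molecule, the furan-2,3-dione. Right-hand side of each member: two molecules, an open-chain alpha-oxoketene holding C2, C3, C8, O4 and O9, and carbon monoxide, which is C7 and O1. Bond changes, the same for both members: O9-C7 breaks and C7-C8 breaks. No new pair of atoms is bonded on the right. The new bonds there lie between atoms already joined: O9-C3 rises to a double bond, C8-C2 rises to a double bond and C7-O1 rises to a triple bond, while C2-C3 drops to a single bond. The one changed group is on C2: the difluoromethyl group in the difluoromethyl member, the acetyl group in the acetyl member. It sits on C2 on both sides, directly on an atom whose bonds change; on the right, C2 joins the ketone carbon C3 to the ketene carbon C8.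

One definition serves both members: right-hand side less left-hand side, taken between the separate, relaxed molecules of the two sides; the structures of reactants and products were optimised once, at B3LYP-D3(BJ)/def2-SVP, and both levels use them; what is compared throughout is the electronic reaction energy in the gas phase; a difference of 1.0 kcal/mol or less is too close to call; above that, the lower reaction energy is the more negative or less positive one.

The difluoromethyl member's reaction energy at M06-2X/def2-TZVP amounts to 13.7 kcal/mol, the acetyl member's to 12.1 kcal/mol; the difference comes to 1.6 kcal/mol, and the lower value belongs to the acetyl member.

For the reaction energy at ωB97M-V/def2-TZVP the calculation returns 14.1 kcal/mol for the difluoromethyl member and 12.4 kcal/mol for the acetyl member; the difference comes to 1.7 kcal/mol, and the lower value belongs to the acetyl member.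

The acetyl member's reaction energy less the difluoromethyl member's equals the energy of an exchange on paper, in which the acetyl member's reaction runs forwards and the difluoromethyl member's backwards.

Putting ωB97M-V/def2-TZVP in place of M06-2X/def2-TZVP shifts the difluoromethyl member's reaction energy by +0.4 kcal/mol and the acetyl member's by +0.3 kcal/mol; that takes the difference from -1.6 kcal/mol to -1.7 kcal/mol: a change of 0.1 kcal/mol.

From 284 reactions of this class 391 pairs were formed and counted: the median shift of a reaction energy is 0.7 kcal/mol in size, the median change of a difference 0.2 kcal/mol; eight in ten differences change by 0.8 kcal/mol or less; 229 pairs can be ranked at M06-2X/def2-TZVP, and at ωB97M-V/def2-TZVP the ranking is unchanged in 212, reversed in none and lost, as too close, in 17; this pair was itself counted for the class.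

If a further pair from the class is to be judged, the difference at M06-2X/def2-TZVP is kept as the estimate at ωB97M-V/def2-TZVP, with 0.8 kcal/mol either way covering eight cases out of ten; the lower member stays the lower in 212 of 229 pairs that can be ranked; single reaction energies are shifted at least twice as much, 0.7 kcal/mol against 0.2 kcal/mol in the median; whether either level is right in itself, these counts do not say.

Held against that rule, this pair's difference changes by 0.1 kcal/mol, within the rule's 0.8 kcal/mol; at M06-2X/def2-TZVP as at ωB97M-V/def2-TZVP, the lower reaction energy belongs to the acetyl member.

How often such an estimate holds was counted on some computed cases of the class; for further cases it may hold less often.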